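The opening thought on seeing `c1ccc(CS[C:7]([O:6][CH2:5][CH:8]=[CH2:1])=[S:4])cc1>>c1ccc(CS[C:7](=[O:6])[S:4][CH2:1][CH:8]=[CH2:5])cc1` goes to the thiocarbonyl on the left and the carbonyl on the right. The forecaster reasoned that trading one for the other would give the step its driving force and make it clearly downhill.

As drawn, from left to right, this step is a concerted [3,3] rearrangement of an O-allylic thiono compound to the S-allylic thiolo compound.

Which bonds are at stake? As drawn, O6-C5 breaks and S4-C1 forms, so the allyl unit moves from oxygen to sulfur. C7-O6 rises to a double bond and S4-C7 drops to a single bond. In the allyl unit, C5-C8 rises to a double bond and C8-C1 drops to a single bond. The reacting atoms form a ring of six atoms, and its shape at the saddle point is a boat.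

How high should the climb be? The forecaster reasoned that a boat should cost more than a chair would. It judged that this penalty would push the barrier above its estimate for a chair-like path.

What should the two partial bonds look like? The forecaster thought of oxygen as a poor leaving partner. It expected O6-C5 to be stretched well beyond its normal length before the sulfur could bind. The forecaster reasoned that a large sulfur with long bonds would leave S4-C1 far from its final value.

And where should the saddle point lie along the path? The forecaster argued that the downhill drive would favour an early saddle. It reasoned that the poor leaving ability of oxygen and the weak early bonding of sulfur would balance that out. It concluded that the transition state would be central, with both partial bonds roughly halfway in their own terms.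

Now the height of the climb. What follows is electronic energy at M06-2X/def2-TZVP on geometries from B3LYP-D3(BJ)/def2-SVP in the gas phase wherever nothing else is named, with each barrier counted from the minimum at the reactant end of the path. Keeping the structures of the saddle point and of the minima on both sides as B3LYP-D3(BJ)/def2-SVP gave them, the barrier in electronic energy above the minimum at the reactant end of the path in the gas phase is 23.3 kcal/mol at B3LYP-D3(BJ)/def2-SVP, 21.9 kcal/mol at B3LYP-D3(BJ)/6-31G(d), 21.9 kcal/mol at B3LYP-D3(BJ)/def2-TZVP, 28.3 kcal/mol at ωB97X-D/def2-TZVP and 29.7 kcal/mol at M06-2X/def2-TZVP. The blind forecast of 32.0 kcal/mol for the barrier in electronic energy above the minimum at the reactant end of the path at M06-2X/def2-TZVP//B3LYP-D3(BJ)/def2-SVP in the gas phase lies 2.3 kcal/mol over the calculated value. The step as a whole comes with a reaction energy in electronic energy between the minima at the two ends of the path at M06-2X/def2-TZVP//B3LYP-D3(BJ)/def2-SVP in the gas phase that comes to -13.8 kcal/mol.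

The saddle point itself has a single imaginary frequency of 372i cm-1. On the oxygen side, the path starts with O6-C5 at 1.45 Å at the reactant end of the path, and the saddle point has O6-C5 at 1.92 Å at the transition state. The forecast of 2.05 Å for O6-C5 is 0.13 Å longer than the calculated value and counts as a hit.

On the sulfur side, the path ends with S4-C1 at 1.85 Å at the product end of the path, and the saddle point has S4-C1 at 2.67 Å at the transition state. The forecast of 2.55 Å for S4-C1 is 0.12 Å shorter than the calculated value and counts as a hit.

How far have the bonds come at that point? Bond orders are Wiberg bond orders in the IAO basis and charges are IAO charges, at B3LYP-D3(BJ)/def2-SVP. The two drawn partners show an S4-C1 bond order of 0.26 at the transition state and an O6-C5 bond order of 0.41. Around C7 the saddle point has a C7-O6 bond order of 1.44 and an S4-C7 bond order of 1.39. Along the allyl unit it has a C5-C8 bond order of 1.34 and a C8-C1 bond order of 1.59.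

What of the charge on the oxygen? O6 carries a charge of -0.30 e on O6 at the reactant end of the path, then a charge of -0.39 e on O6 at the transition state.

The motion at the saddle point comes next: O6-C5 makes up 73% of the stretching of the two forming and breaking bonds in the imaginary mode, while S4-C1 makes up 27% of the stretching of the two forming and breaking bonds in the imaginary mode.

Last comes the position of the saddle point on the path. Along the path the bonds change in one stage. S4-C1 has made 27% of its change in bond order at the transition state, and O6-C5 has made 54% of its change in bond order. By this measure S4-C1 falls short of the forecaster's guess that both bonds would be roughly halfway. The two forming and breaking bonds have made 40% of their change in bond order on average. The blind forecast that the transition state would be central holds: the saddle point is central.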